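Which bonds have to be made and broken in `Fc1ccccc1[C:7]#[CH:6].C[BH:3]C>>C[B:3](C)/[CH:6]=[CH:7]/c1ccccc1F`?

Two bonds have to be made, C6-B3 and C7-H3, and one has to be broken, B3-H3. As drawn, from left to right, this step is a hydroboration of an alkyne by a free monomeric borane, boron and hydrogen adding to one side over four centres. Start with the left side of the arrow. One molecule there is a fluorinated phenylacetylene, a benzene ring with a fluorine atom on one carbon and the alkyne on the neighbouring carbon. Of the two alkyne carbons, C7 is the one bonded to the ring, and C6 is the end carbon, which bears one hydrogen. The other molecule is dimethylborane, in which B3 carries two methyl groups and H3. The right side of the arrow holds a single molecule, an alkenylborane. In it, C6 is bonded to B3, to one hydrogen and to C7, while C7 is bonded to the former H3 and to the ring. H3 passes from B3 to C7, and C6 stands where H3 stood on B3, beside the two methyl groups. C6-C7, drawn triple in the alkyne, is drawn double in the product. Across that double bond, as drawn, B3 and H3 stand on one side, and B3 and the ring stand on opposite sides.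

Both levels are run on one set of geometries, from B3LYP-D3(BJ)/def2-SVP; a reaction energy is the difference between the separate, relaxed molecules of the two sides; all energies are electronic energies in the gas phase. At B3LYP/def2-SVP this step's reaction energy is -51.5 kcal/mol; at B3LYP-D3(BJ)/def2-SVP it is -56.5 kcal/mol; that is a shift of -5.0 kcal/mol. For this class (104 counted steps), the shift has its median at -5.3 kcal/mol; -8.0 kcal/mol to -4.2 kcal/mol holds eight of ten; among those counted, this step lies inside that span. On a further step of the class, its reaction energy at B3LYP/def2-SVP less 5.3 kcal/mol stands for the one at B3LYP-D3(BJ)/def2-SVP; 2.7 kcal/mol is the margin, that span's farthest reach from its median; what the margin covers is the shift's spread among the counted steps, not the error of either level. Worked on this step, -51.5 kcal/mol less 5.3 kcal/mol makes -56.8 kcal/mol, where B3LYP-D3(BJ)/def2-SVP gives -56.5 kcal/mol; the difference, 0.3 kcal/mol, is inside the margin.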